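`C/[N:7]=[CH:9]/[O:3][c:1]1ccc(-c2ncco2)cn1`

Start with what is drawn and trust nothing else. A methyl group sits on N7, a single hydrogen sits on C9, and O3 links C9 to C1. C1 is a carbon of a pyridine ring, right next to the ring nitrogen, and the same pyridine ring carries an oxazole ring. The reaction as drawn is `C/[N:7]=[CH:9]/[O:3][c:1]1ccc(-c2ncco2)cn1>>C[N:7]([CH:9]=[O:3])[c:1]1ccc(-c2ncco2)cn1`. As drawn, from left to right, this step is a Chapman rearrangement. C1-N7 forms and C1-O3 breaks, while C9-N7 drops to a single bond and O3-C9 rises to a double bond.

The forecaster reasoned that N7 would attack C1 as a nucleophile. It thought that the ring nitrogen and the oxazole ring should make C1 electrophilic. It expected N7 to engage C1 before C1-O3 stretched, with the rupture of C1-O3 coming afterwards. The forecaster pictured these changes as two stages at a single transition state. The forecaster argued that an amide replacing an imidate should pull the transition state toward the reactant side. It judged that the constrained ring of reacting atoms would keep it from being early, and that the transition state would be central. It reasoned that the electrophilic C1 should ease the barrier and that the same constrained ring should raise it.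

Those are claims, and claims need numbers. Here the level is B3LYP-D3(BJ)/def2-SVP in the gas phase, energies are told in electronic energy and a barrier is measured from the minimum at the reactant end of the path, save where something else is named. Bond orders are Wiberg bond orders in the IAO basis.

Near the start, how far does N7 stand from C1, and how long is C1-O3? 2% into the stretch of the path in which the bonds change, the electronic energy at B3LYP-D3(BJ)/def2-SVP in the gas phase stands at 18.5 kcal/mol above the minimum at the reactant end of the path; C1-N7 is 2.23 Å long (bond order 0.07), C1-O3 is 1.42 Å long (0.91).

Where does the saddle point fall? The transition state lies at 32% of the stretch of the path in which the bonds change. How far have C1-N7 and C1-O3 come by that point? The blind forecast that the transition state would be central holds: early or late is judged here by the bond orders: on average the two forming and breaking bonds have come 44% of their way at the transition state (early under 40%, late over 60%), which makes it central; the place on the way, in per cent of the stretch, is a second measure.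

Do C1-N7 and C1-O3 move one after the other? The blind forecast that C1-N7 would change before C1-O3 along the path does not hold: along the path C1-N7 and C1-O3 change together. C1-N7 is half changed at 34% of the stretch of the path in which the bonds change, and C1-O3 is half changed at 36% of that stretch. And does the path break into stages? The blind forecast that the path would run in two stages does not hold: the path runs in one stage.

How high is the climb to that saddle point? The calculation gives a barrier of 38.4 kcal/mol at ωB97M-V/def2-TZVP//B3LYP-D3(BJ)/def2-SVP in the gas phase, in electronic energy, above the minimum at the reactant end of the path. For the path itself, the calculation has a barrier of 37.4 kcal/mol at B3LYP-D3(BJ)/def2-SVP in the gas phase, in electronic energy, above the minimum at the reactant end of the path. The blind forecast of 31.0 kcal/mol for the barrier in electronic energy above the minimum at the reactant end of the path at B3LYP-D3(BJ)/def2-SVP in the gas phase proved 6.4 kcal/mol too low.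

Beyond the saddle point, how much of C1-O3 is left, and how short is C1-N7? 50% into the stretch of the path in which the bonds change, the electronic energy at B3LYP-D3(BJ)/def2-SVP in the gas phase stands at 24.6 kcal/mol above the minimum at the reactant end of the path; C1-N7 is 1.62 Å long (bond order 0.80), C1-O3 is 1.94 Å long (0.23). The path goes on beyond the point at 50% of that stretch: the energy there is still 49.7 kcal/mol above the minimum at the product end of the path. The whole step carries a -25.1 kcal/mol reaction energy at B3LYP-D3(BJ)/def2-SVP in the gas phase, in electronic energy, between the minima at the two ends of the path.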